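Which groups sit on the reacting atoms? The starting molecule is `C1COC([CH2:4][N+:5]#[C-:7])O1`. Its ring has five atoms, three carbons and two oxygens, and one of those carbons stands between the two oxygens. That ring carbon carries a methylene group, C4, and C4 in turn carries an isocyano group through its nitrogen, N5. The terminal atom of this group is the carbon C7. As drawn, N5 bears a formal positive charge, C7 bears a formal negative charge, and a triple bond joins the two. The neighbours of C4 are thus two hydrogens, the ring carbon and N5, and the two ring oxygens stand two bonds away from C4.

What has to happen to these atoms? The reaction as drawn is `C1COC([CH2:4][N+:5]#[C-:7])O1>>C1COC([CH2:4][C:7]#[N:5])O1`. Both sides hold the same atoms. On the left C4 is bonded to N5, and on the right it is bonded to C7, so C4-N5 breaks and C4-C7 forms. N5 and C7 are joined by a triple bond on both sides, but the two have traded places: C7 is now the atom bonded to C4, and N5 is the terminal one. The product, `[N:5]#[C:7][CH2:4]C1OCCO1`, carries a cyano group on C4, and the formal charges of the left side are gone.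

Which parts stay as drawn? The ring stays whole, and none of its bonds changes. The bond from the methylene carbon to the ring carbon stands on both sides, and so do the two hydrogens on that carbon. No second molecule appears on either side of the arrow: one molecule rearranges, with one bond formed and one broken in a single step.

What does it cost to carry the methylene carbon across?

Energies are electronic, at B3LYP-D3(BJ)/def2-SVP; the barrier is counted from the minimum at the reactant end of the path; each number in a solvent rests on single points at the gas-phase geometries and is set against the gas phase; 0.5 kcal/mol or less counts as about the same. For the passage of C4 from N5 to C7 the calculation finds a barrier of 44.7 kcal/mol in the gas phase.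

In acetonitrile the conductor-like model lowers the barrier by 0.1 kcal/mol and SMD lowers it by 0.6 kcal/mol: the first counts as about the same as in the gas phase. In toluene the conductor-like model lowers the barrier by 0.1 kcal/mol and SMD lowers it by 0.2 kcal/mol: both count as about the same as in the gas phase. In the conductor-like model the barrier comes out about the same in acetonitrile and in toluene: 0.0 kcal/mol apart.

By charge is meant the IAO charge. The labelled atoms are the methylene carbon C4, the nitrogen N5 and the terminal carbon C7 of the isocyano group as drawn, and at them C4-N5 breaks and C4-C7 forms. Signs aside, the labelled atoms bear about as much charge at the transition state as at the reactant end of the path. Of every 100 steps computed alike whose labelled atoms bear about as much charge, signs aside, at the transition state, acetonitrile in the conductor-like model lowers the barrier in 51, leaves it about the same in 33 and raises it in 16: this step is one of the 33 with about the same barrier; in SMD acetonitrile lowers this step's barrier.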